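Ethoxycarbonyl member: `CCOC(=O)C(C)(C)[C:1]#[CH:7].C[S:3][OH:2]>>CCOC(=O)C(C)(C)/[CH:1]=[CH:7]/[S@:3](C)=[O:2]`

Propanoyl member: `CCC(=O)C(C)(C)[C:1]#[CH:7].C[S:3][OH:2]>>CCC(=O)C(C)(C)/[CH:1]=[CH:7]/[S@:3](C)=[O:2]`

Taken from left to right as drawn, the one reaction is a syn addition of a sulfenic acid to an alkyne over five centres, giving the vinyl sulfoxide and so is the other.

Same in both reactions: two molecules on the left-hand side, one on the right-hand side. One left-hand partner is the sulfenic acid, with a methyl group on S3, S3 bonded to O2, and O2 carrying H2. The other is a terminal alkyne, C1 triple-bonded to C7, with C7 bearing its own hydrogen and C1 attached to a carbon with two methyl groups. That dimethyl carbon also carries the group that varies. On the right stands a single vinyl sulfoxide. Two new bonds to note: C1-H2 forms and C7-S3 forms. O2-H2 breaks. C1-C7 is drawn triple on the left and double on the right. Sulfur and oxygen are singly bonded on the left and doubly bonded on the right. Now the one change. In the ethoxycarbonyl member the dimethyl carbon bears a carbonyl carbon with an ethoxy group on it; in the propanoyl member that carbonyl carbon has an ethyl group on it. The varied group sits on the dimethyl carbon, which is bonded to C1, on each side of the reaction: one carbon lies between the group and C1.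

For both members the reaction energy is taken between the separate, relaxed molecules of the two sides, right-hand side less left-hand side; reaction energies are ranked with their signs, the more negative being the lower, and not ranked at 1.0 kcal/mol or less apart; neither kind of energy has structures of its own: structures and harmonic frequencies are those of B3LYP-D3(BJ)/def2-SVP; the reaction energies compared come from the single level B3LYP-D3(BJ)/def2-SVP, for the gas phase; the conditions behind a free energy are an ideal gas at 1 atm for each molecule, and 298.15 K; where two molecules become one, the free motion of two is traded for vibration in one, and the entropy so lost puts the reaction energy in free energy above the electronic one.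

In electronic energy the ethoxycarbonyl member shows a reaction energy of -27.0 kcal/mol, the propanoyl member one of -25.5 kcal/mol; the two differ by 1.5 kcal/mol, with the ethoxycarbonyl member the lower.

In free energy the reaction energy of the ethoxycarbonyl member is -12.3 kcal/mol and that of the propanoyl member -10.6 kcal/mol: a difference of 1.7 kcal/mol, and the ethoxycarbonyl member lies lower.

On paper, the propanoyl member's reaction forwards and the ethoxycarbonyl member's backwards add up to an exchange, whose energy is the propanoyl member's reaction energy less the ethoxycarbonyl member's.

As the kind of energy changes, the ethoxycarbonyl member's reaction energy shifts by +14.7 kcal/mol, the propanoyl member's by +14.9 kcal/mol; the difference between the two changes by 0.2 kcal/mol, from +1.5 kcal/mol to +1.7 kcal/mol.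

For 217 pairs from 172 reactions of the class, a pair's difference changes by a median of 0.4 kcal/mol, against 14.9 kcal/mol for a reaction energy alone, both as sizes; in eight pairs out of ten the change is 0.8 kcal/mol or less; of 144 pairs with a lower member in electronic energy, that member is still the lower in free energy in 135, the other one in none, and the call is too close in 9; this pair is part of that count.

On a further pair from this class, carry the difference in electronic energy over unchanged; eight times out of ten the difference in free energy lies within 0.8 kcal/mol of that; in 135 of the 144 ranked pairs the lower member stays the same; for a single reaction energy the median shift is 14.9 kcal/mol, two times the difference's 0.4 kcal/mol or more; the 0.8 kcal/mol reflects how the differences scatter, not how accurate the harmonic treatment is.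

Carried over unchanged, this pair's difference would be off by 0.2 kcal/mol, within the 0.8 kcal/mol allowed; the ranking is the same both times: the ethoxycarbonyl member lies lower in electronic energy and in free energy.

How often such an estimate holds was counted on some computed cases of the class; for further cases it may hold less often.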